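The question is what barrier the calculation finds for the step `C[C:3]1=[C:5](O)C[N:9]=[CH:4]1>>C[C:3]1=[CH:4][N:9]2C[C:5]21O`, and where that barrier stands among the steps of its class.

C5-N9 has to form, C5-C3 drops to a single bond, C3-C4 rises to a double bond and C4-N9 drops to a single bond. Steps of two public data sets, computed anew, with the same pattern of forming, breaking and order-changing bonds between the same elements make up its class.

The reactant is a single five-membered ring built from C3, C5, a methylene carbon, N9 and C4, with C4 bonded back to C3. The ring holds two double bonds, C5-C3 and C4-N9, and the single bond C3-C4 links them, so C5, C3, C4 and N9 form an unbroken chain of alternating double and single bonds. The two ends of that chain, C5 and N9, are both bonded to the methylene carbon. C3 bears the methyl group, C5 bears the hydroxyl group, C4 bears one hydrogen, and N9 bears nothing beyond its two ring neighbours. No atom enters or leaves, no hydrogen moves, and neither side carries a formal charge. The step is a rearrangement within one molecule, and no bond breaks outright.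

The new bond C5-N9 runs across the ring and gives two fused rings that share it: a three-membered ring of C5, N9 and the methylene carbon, and a four-membered ring of C5, C3, C4 and N9. C5 now bears the hydroxyl group and three ring bonds, to C3, N9 and the methylene carbon. N9 bears three single bonds, and C3-C4 is the double bond of the product, with the methyl group on C3 and the hydrogen on C4.

Counted from the minimum at the reactant end of the path: electronic energies, gas phase, geometries from B3LYP-D3(BJ)/def2-SVP throughout.

From B3LYP/def2-SVP to B3LYP-D3(BJ)/def2-SVP this step's barrier goes from 70.9 kcal/mol to 71.4 kcal/mol: by +0.5 kcal/mol.

Of its class 261 steps are computed alike: for them that move has a median of -0.1 kcal/mol, and eight of ten lie between -0.7 kcal/mol and +0.4 kcal/mol: this step lies over the upper end of that span.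

A small median move, -0.1 kcal/mol: what counts on a next step of this class computed alike is the allowance, 0.6 kcal/mol around the barrier at B3LYP/def2-SVP with the median added: it held in eight of ten or more of these steps.

For this step the sum is 70.8 kcal/mol and the barrier at B3LYP-D3(BJ)/def2-SVP 71.4 kcal/mol: 0.6 kcal/mol apart, within the allowance; the allowance is the longer of the span's two sides, so a step beyond the span's nearer end can still lie within the allowance; taken as it is, the barrier at B3LYP/def2-SVP misses that at B3LYP-D3(BJ)/def2-SVP by 0.5 kcal/mol; this step is one of the 261 steps counted.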